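Start with the drawing: `CC(C)(C)C[C:4]#[CH:7].Cl[B:3](Cl)[Cl:5]>>CC(C)(C)C/[C:4](=[CH:7]/[Cl:5])[B:3](Cl)Cl`. C4 is the inner alkyne carbon and carries a methylene group, and that methylene carries a tert-butyl group. C7 is the terminal alkyne carbon and carries one hydrogen. The partner is B3 with three chlorines, one of them Cl5. In the product B3 is bonded to C4 and keeps its two other chlorines, and C7 bears Cl5 and the hydrogen. So C4-B3 forms, C7-Cl5 forms and B3-Cl5 breaks. C4-C7 is triple in the alkyne and double in the product.

As drawn, from left to right, this step is a haloboration of an alkyne, boron and the halogen adding to one side over four centres.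

The saddle point and the minima on both sides were optimised at B3LYP-D3(BJ)/def2-SVP in the gas phase, and every other level below is a single point on those structures. Open questions for later me: how high is the barrier at the level of the geometry? What is the reaction energy there? What do the other levels give for each, and how far is each barrier from the first one?

Housekeeping: energies are given in electronic energy at B3LYP-D3(BJ)/def2-SVP in the gas phase and a barrier is counted from the separated molecules, unless something else is named. The starting reference for this step is a barrier of 13.3 kcal/mol in electronic energy above the separated molecules at B3LYP-D3(BJ)/def2-SVP in the gas phase. The step comes with a reaction energy of -19.3 kcal/mol in electronic energy between the separate, relaxed molecules of the two sides at B3LYP-D3(BJ)/def2-SVP in the gas phase.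

Basis set first. Only the basis set is swapped here. Computed on the same structures, the step has a barrier of 17.4 kcal/mol in electronic energy above the separated molecules at B3LYP-D3(BJ)/def2-TZVP//B3LYP-D3(BJ)/def2-SVP in the gas phase. Beside it stands a reaction energy of -15.9 kcal/mol in electronic energy between the separate, relaxed molecules of the two sides at B3LYP-D3(BJ)/def2-TZVP//B3LYP-D3(BJ)/def2-SVP in the gas phase. In electronic energy in the gas phase, the change from B3LYP-D3(BJ)/def2-SVP to B3LYP-D3(BJ)/def2-TZVP//B3LYP-D3(BJ)/def2-SVP raises the barrier, counted from the separated molecules, by 4.1 kcal/mol.

Then the original basis set returns with another functional. The calculation assigns the step a barrier of 10.1 kcal/mol in electronic energy above the separated molecules at PBE0-D3(BJ)/def2-SVP//B3LYP-D3(BJ)/def2-SVP in the gas phase. The two sides of the reaction are separated by a reaction energy of -22.2 kcal/mol in electronic energy between the separate, relaxed molecules of the two sides at PBE0-D3(BJ)/def2-SVP//B3LYP-D3(BJ)/def2-SVP in the gas phase. In electronic energy in the gas phase, the change from B3LYP-D3(BJ)/def2-SVP to PBE0-D3(BJ)/def2-SVP//B3LYP-D3(BJ)/def2-SVP lowers the barrier, counted from the separated molecules, by 3.2 kcal/mol.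

A third functional goes on that basis set. Here the step carries a barrier of 15.5 kcal/mol in electronic energy above the separated molecules at ωB97X-D/def2-SVP//B3LYP-D3(BJ)/def2-SVP in the gas phase. Its companion on the energy side is a reaction energy of -19.1 kcal/mol in electronic energy between the separate, relaxed molecules of the two sides at ωB97X-D/def2-SVP//B3LYP-D3(BJ)/def2-SVP in the gas phase. In electronic energy in the gas phase, the change from B3LYP-D3(BJ)/def2-SVP to ωB97X-D/def2-SVP//B3LYP-D3(BJ)/def2-SVP raises the barrier, counted from the separated molecules, by 2.2 kcal/mol.

Last, that functional stays and the basis set is swapped once more. On the same structures the step now has a barrier of 17.3 kcal/mol in electronic energy above the separated molecules at ωB97X-D/6-311+G(d,p)//B3LYP-D3(BJ)/def2-SVP in the gas phase. Next to that goes a reaction energy of -16.8 kcal/mol in electronic energy between the separate, relaxed molecules of the two sides at ωB97X-D/6-311+G(d,p)//B3LYP-D3(BJ)/def2-SVP in the gas phase. In electronic energy in the gas phase, the change from B3LYP-D3(BJ)/def2-SVP to ωB97X-D/6-311+G(d,p)//B3LYP-D3(BJ)/def2-SVP raises the barrier, counted from the separated molecules, by 4.0 kcal/mol.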